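`N#C[CH2:1][C:7](O)(O)[C-:3]=[NH2+:2]`

Take the bonds C1-C3 and C1-C7 in `N#C[CH2:1][C:7](O)(O)[C-:3]=[NH2+:2]>>N#C[CH2:1][C:3]([NH2:2])=[C:7](O)O`: which one has to be made, and which one broken? Sorted by what happens to the bonds, this step stands with steps that start from one molecule, from a public data set, recomputed at one level, in which likewise a carbon-carbon bond forms, a carbon-carbon bond breaks, a carbon-carbon single bond becomes a double bond and a carbon-nitrogen double bond becomes a single bond. The class takes in which changing bonds share an atom and leaves out all else in a structure; in size the members go up to 9 non-hydrogen atoms. Start with the reactant, and look at C7. You find a saturated carbon with four neighbours: two hydroxyl groups, C1 and C3. C1 is a methylene carbon, and its other carbon neighbour is that of a cyano group. And what is C3? It has two neighbours, C7 and N2, carries a formal negative charge and is joined to N2 by a double bond. N2 bears two hydrogens and a formal positive charge, and the two formal charges cancel. Now read the changes. C1-C7 breaks and C1-C3 forms, and C1 is the atom these two bonds share. C3-N2 drops to a single bond, and C7-C3 rises to a double bond. What shape do the reacting atoms take at the saddle point? C1, C3 and C7 form a ring of three atoms, and N2 stands outside it. What do you have in the product? C3 now bears the methylene carbon and an amino group, C7 bears its two hydroxyl groups, and no atom carries a formal charge. Measured from the minimum at the reactant end of the path, the two barriers share one level, B3LYP-D3(BJ)/def2-SVP in the gas phase, which also gave geometries and harmonic frequencies; in this class one molecule passes through the saddle point. At absolute zero the vibrations still hold energy, the zero-point energy; its change up to the saddle point corrects the electronic barrier. This step's barrier is 28.1 kcal/mol in electronic energy and 26.2 kcal/mol with zero-point energy: a correction of -1.9 kcal/mol. Four in five of 114 counted steps of the class show a correction from -2.2 kcal/mol to -1.3 kcal/mol, median -1.7 kcal/mol; this step's correction lies inside that range. With only the electronic barrier of a further step in hand: take off 1.7 kcal/mol, keep 0.5 kcal/mol as margin; at least four of five counted steps lay inside. What the median correction gives here, 26.4 kcal/mol, misses the computed 26.2 kcal/mol by 0.2 kcal/mol: inside the margin.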